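The bonds first: in `n1cccc2ccc(c(c21)O)[C@@H](c1[c:4]c(OC[CH:2]=[CH2:8])c(cc1)OC)Nc1cc(ccn1)C>>c12ccc([C@@H](c3[c:4]4c(c(cc3)OC)OC[C@@H:2]4[CH2:8])Nc3cc(ccn3)C)c(c2nccc1)O`, C2-C4 forms and no bond is drawn as breaking. C8-C2 turns into a single bond. In kind, the step is an attack of an aryl radical on an allyl group that makes a five-membered ring.

Reading the reactant: C4 is the benzene ring carbon drawn with the unpaired electron. C2 is the inner carbon of the allyl double bond, and C8 is its terminal methylene, which carries the unpaired electron in the product. C4 has two ring neighbours. One bears the allyl ether oxygen, and the other bears the methine carbon that holds both the amino nitrogen on the methylpyridine ring and the hydroxyquinoline ring. A methoxy group sits on the ring carbon next to the ether carbon.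

Open questions: how close are C2 and C4 at the saddle point, and how much has C8-C2 stretched there? The calculation yields C2-C4 measuring 2.31 Å in the transition state and C8-C2 measuring 1.35 Å in the transition state. Beside these stand C8-C2 measuring 1.32 Å at the start of the path and C8-C2 measuring 1.48 Å at the product end of the path, with C2-C4 of length 1.53 Å at the product end completing the new ring.

Now the energies: the measure is gas-phase electronic energy, from the minimum at the start of the path. The neural network potential OrbMol v2 yielded both geometries and energies. How high is the climb? This closure faces a barrier that comes to 2.5 kcal/mol. And where does the step finish? For the whole step there is a reaction energy that comes to -32.2 kcal/mol from the first minimum to the last. The path was followed from a single initial conformer. The potential imitates ωB97M-V/def2-TZVPD.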